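`C=[C:4]([CH3:9])[CH:8](C)[N:3]=O`

Four atoms make up the ring in which the bonds change at the saddle point: N3, C8, C4 and C9. In the reactant `C=[C:4]([CH3:9])[CH:8](C)[N:3]=O` the nitroso nitrogen N3 is bonded to C8, C8 is bonded to C4, and C4 carries the methyl carbon C9. N3 and C9 are the only neighbours in this ring that have no bond between them at the start.

What has to happen to reach the products? The methyl group leaves its carbon and ends on nitrogen: C9-C4 breaks and C9-N3 forms. The nitrogen in turn leaves its own carbon: C8-N3 breaks. What remains between the two carbon atoms, C8-C4, rises to a double bond. The fragments are the allene `C=C=CC` and nitrosomethane `CN=O`. The whole step reads `C=[C:4]([CH3:9])[CH:8](C)[N:3]=O>>C=[C:4]=[CH:8]C.O=[N:3][CH3:9]`.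

On what footing do the energies stand? The saddle point and the minima on both sides of it were optimised once, and every other level is a single point on those structures. For everything below, the level is B3LYP-D3(BJ)/def2-SVP in the gas phase and the energies are given in electronic energy, unless something else is named; a barrier is counted from the minimum at the reactant end of the path.

How high is the barrier for moving a methyl group across such a ring, and how does the number depend on the level that is asked? The shifts come before the barriers themselves.

What does leaving out the dispersion correction do, with the basis set kept? In the calculation, set against B3LYP-D3(BJ)/def2-SVP, B3LYP/def2-SVP//B3LYP-D3(BJ)/def2-SVP moves the barrier, counted from the minimum at the reactant end of the path, by 0.2 kcal/mol, which counts as about the same, both in electronic energy in the gas phase.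

What does the third level do? Here, set against B3LYP-D3(BJ)/def2-SVP, ωB97M-V/def2-TZVP//B3LYP-D3(BJ)/def2-SVP raises the barrier, counted from the minimum at the reactant end of the path, by 8.1 kcal/mol, both in electronic energy in the gas phase.

Now the barriers, beginning with the level of the geometry. The computed climb from the reactant minimum to the four-membered saddle point is a 78.2 kcal/mol barrier in electronic energy above the minimum at the reactant end of the path at B3LYP-D3(BJ)/def2-SVP in the gas phase.

And the same structures with the dispersion term removed? The single points yield a 78.0 kcal/mol barrier in electronic energy above the minimum at the reactant end of the path at B3LYP/def2-SVP//B3LYP-D3(BJ)/def2-SVP in the gas phase.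

And the remaining level? On these structures the step has an 86.3 kcal/mol barrier in electronic energy above the minimum at the reactant end of the path at ωB97M-V/def2-TZVP//B3LYP-D3(BJ)/def2-SVP in the gas phase.

What separates the two ends of the path? At the level of the geometry the calculation finds a reaction energy of 34.1 kcal/mol in electronic energy between the minima at the two ends of the path at B3LYP-D3(BJ)/def2-SVP in the gas phase. The next level in the same order has a reaction energy of 31.8 kcal/mol in electronic energy between the minima at the two ends of the path at B3LYP/def2-SVP//B3LYP-D3(BJ)/def2-SVP in the gas phase. For the third level the result is a reaction energy of 34.6 kcal/mol in electronic energy between the minima at the two ends of the path at ωB97M-V/def2-TZVP//B3LYP-D3(BJ)/def2-SVP in the gas phase.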